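`C=[CH2:3].C[N:1](O)[C:9]#N`

Your ring of four reacting atoms at the saddle point is C3, H3, N1 and C9, in that order, and it belongs to this reaction: `C=[CH2:3].C[N:1](O)[C:9]#N>>C[NH:1]O.C=[CH:3][C:9]#N`. In this step, as in every member of its class, a carbon-carbon bond forms, a hydrogen-nitrogen bond forms, a carbon-hydrogen bond breaks and a carbon-nitrogen bond breaks; the members are steps that start from two molecules, all from a public data set and recomputed here. Membership goes by the changing bonds and by which of them share an atom, not by what else the molecules bear; the largest member has 10 non-hydrogen atoms. What are the two molecules? One is ethene, a carbon-carbon double bond with C3 at one end and a methylene group at the other. C3 bears two hydrogens, and one of them is H3. The other molecule is a cyanamide: N1 carries a methyl group, a hydroxyl group and the cyano group, whose carbon is C9. You can see that C9 has a single bond to N1 and a triple bond to its own nitrogen. Which bonds break? In ethene, C3-H3 breaks, and in the cyanamide, N1-C9 breaks. And what is new in the products? N1-H3 forms, and N1 now bears the former H3 in methylhydroxylamine. C9-C3 forms, and C3 now bears the cyano group in acrylonitrile. In this class two molecules meet at the saddle point; level, geometries and harmonic frequencies: B3LYP-D3(BJ)/def2-SVP, gas phase; both barriers count from the separated molecules. The zero-point energy is the vibrational energy left at absolute zero; the saddle point's share less the starting point's is added to the electronic barrier. This step's barrier: 67.9 kcal/mol in electronic energy, 66.1 kcal/mol with zero-point energy; the correction is -1.8 kcal/mol. Among 130 steps of this class the correction runs from -2.6 kcal/mol to -0.4 kcal/mol in four cases of five, with -1.6 kcal/mol as its median; the step told here lies inside that range. With only the electronic barrier of a further step in hand: take off 1.6 kcal/mol, keep 1.2 kcal/mol as margin; at least four of five counted steps lay inside. For this step the median correction gives 66.3 kcal/mol, the computed barrier 66.1 kcal/mol: a gap of 0.2 kcal/mol, inside the margin. B3LYP-D3(BJ)/def2-SVP puts this step's electronic barrier too low: on the same geometries ωB97M-V/def2-TZVP gives 76.2 kcal/mol.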